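`CC(=O)OC[C:1](=[C:2]=[O:10])[C:3](C)=[O:6].C1C[C:4](=[O:8])C1`

Which bonds between O6, C4, C2 and O8 have to be made, and which have to be broken, in `CC(=O)OC[C:1](=[C:2]=[O:10])[C:3](C)=[O:6].C1C[C:4](=[O:8])C1>>CC(=O)OC[C:1]1=[C:3](C)[O:6][C:4]2(CCC2)[O:8][C:2]1=[O:10]`?

As drawn, from left to right, this step is a [4+2] cycloaddition of an alpha-oxoketene with a carbonyl compound to a 1,3-dioxin-4-one.

What are the two molecules on the left? The alpha-oxoketene is `CC(=O)OC[C:1](=[C:2]=[O:10])[C:3](C)=[O:6]`. Its ketene carbon is C2, and its acetyl group holds the carbonyl pair C3 and O6. The partner is cyclobutanone, `C1C[C:4](=[O:8])C1`, whose carbonyl group is made up of C4 and O8.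

What stands on the right? One molecule stands there, `CC(=O)OC[C:1]1=[C:3](C)[O:6][C:4]2(CCC2)[O:8][C:2]1=[O:10]`. It contains a six-membered ring with two ring oxygens.

Which bonds are new? O6-C4 forms, and C2-O8 forms. These two new bonds close the ring through C1 and C3. C4 now carries both O6 and O8, and it is the spiro atom that the new ring shares with the ring of cyclobutanone.

Which bonds are gone? The drawing marks none that breaks outright, and the change lies in bonds that stay between the same atoms. C4-O8 drops to a single bond. O6-C3 drops to a single bond, and C1-C2 drops to a single bond as well, while C3-C1 rises to a double bond.

What sits at the reacting atoms? C1 carries an acetoxymethyl group on both sides of the step, and C3 carries a methyl group.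

Throughout this class two molecules become one; everything here is at B3LYP-D3(BJ)/def2-SVP in the gas phase, the geometries and harmonic frequencies too; both reaction energies are taken between the separate, relaxed molecules of the two sides, the reactant side's energy being taken off the product side's; 298.15 K, every species an ideal gas at 1 atm. A correction of +19.6 kcal/mol leads from this step's reaction energy of -30.7 kcal/mol in electronic energy to -11.1 kcal/mol in free energy. The entropy term alone comes to +16.1 kcal/mol: the product is one molecule where two moved and turned freely, and that motion is now vibration; the remaining +3.5 kcal/mol of the correction comes from zero-point energy and thermal enthalpy. Across all classes, over 22,021 computed steps in which two molecules become one (none larger than 28 non-hydrogen atoms), the median correction is +18.1 kcal/mol, four in five from +16.1 kcal/mol to +19.7 kcal/mol; a step of an unknown class can go by this: add 18.1 kcal/mol to its electronic reaction energy, give or take 2.0 kcal/mol. That count is mostly of cycloadditions, though, and a whole class of any kind can lie outside its margin, often at about 15 kcal/mol. Among 473 counted steps of this class the median correction is +19.7 kcal/mol; +18.8 kcal/mol to +20.5 kcal/mol holds four in five; this step's own correction lies inside that range. The finer rule puts the reaction energy in free energy of a further step of the class at its electronic reaction energy plus 19.7 kcal/mol, margin 0.9 kcal/mol, as far as that range reaches from the median; what the margin covers is the correction's spread, not the error of a reaction energy. For this step the coarser estimate is -12.6 kcal/mol, the computed value -11.1 kcal/mol: 1.5 kcal/mol away, inside the coarser rule's margin of 2.0 kcal/mol. By the class's rule the estimate is -30.7 kcal/mol plus 19.7 kcal/mol, or -11.0 kcal/mol: a gap of 0.1 kcal/mol to the computed -11.1 kcal/mol, inside that rule's margin of 0.9 kcal/mol; on this step the class's rule is the closer of the two.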